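`CO/[CH:7]=[CH:4]/[CH:2]=[CH2:8].c1cncc(C[CH:1]=[O:3])c1`

Question: what does a methoxy group on the diene end C7 do to the barrier and to the transition state of the ring closure between a diene and an aldehyde?

The reaction, as drawn for the methoxy member, is `CO/[CH:7]=[CH:4]/[CH:2]=[CH2:8].c1cncc(C[CH:1]=[O:3])c1>>CO[C@@H:7]1[CH:4]=[CH:2][CH2:8][O:3][C@@H:1]1Cc1cccnc1`. The diene `[CH2:8]=[CH:2]/[CH:4]=[CH:7]/OC` carries its methoxy group on C7, an atom that gains a bond, and C4 stands next to it. Its other end, C8, is a bare methylene end. The aldehyde `[O:3]=[CH:1]Cc1cccnc1` brings C1 and O3, and C1 carries the methylene group that links it to the pyridine ring. Two bonds form: C7-C1 and C8-O3. The new ring of six atoms in `CO[C@@H:7]1[CH:4]=[CH:2][CH2:8][O:3][C@@H:1]1Cc1cccnc1` holds C7, C4, C2, C8, O3 and C1. C1-O3 drops to a single bond, C7-C4 and C2-C8 drop to single bonds, and C4-C2 rises to a double bond. The hydrogen member starts from the diene `[CH2:7]=[CH:4][CH:2]=[CH2:8]` and the same aldehyde, with hydrogen on C7 and every other atom as before. It gives `C1=CC[C@@H](Cc2cccnc2)OC1`.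

From these structures the forecaster reasoned that the diene's highest filled orbital and the empty orbital of the carbonyl would govern the reaction. It reasoned that the methoxy group would raise that filled orbital and, mistakenly, that it would put the orbital's largest coefficient on C7; in fact a donor on C7 gives the far end, C8, the larger coefficient. On that mistaken premise, the forecaster expected C7 to attack the electrophilic carbon C1 in an electronically matched way. The forecaster concluded that the methoxy member would have the lower barrier, and that the gap would be clear.

Unless the sentence names something else, read every energy as electronic energy at ωB97M-V/def2-TZVP on geometries from B3LYP-D3(BJ)/def2-SVP in the gas phase and every barrier as measured from the separated molecules. On the order of the two barriers, the blind forecast that the methoxy member would have the lower barrier does not hold: the barrier in electronic energy above the separated molecules at ωB97M-V/def2-TZVP//B3LYP-D3(BJ)/def2-SVP in the gas phase for the hydrogen member, 24.1 kcal/mol, is lower than that for the methoxy member, 27.8 kcal/mol. The blind forecast of 5.0 kcal/mol for the gap by which the methoxy member would lie below the other, both barriers taken in electronic energy above the separated molecules at ωB97M-V/def2-TZVP//B3LYP-D3(BJ)/def2-SVP in the gas phase, came out 8.7 kcal/mol too large. With the group on C7 in place, the barrier in electronic energy above the separated molecules at ωB97M-V/def2-TZVP//B3LYP-D3(BJ)/def2-SVP in the gas phase of the methoxy member lies 3.7 kcal/mol above that of the hydrogen member.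

Now each member's transition state, starting from the atom that was changed. Bond orders are Wiberg bond orders in the IAO basis and charges are IAO charges, at B3LYP-D3(BJ)/def2-SVP. The bond at the varied position is C7-C1, and the next to ask about is C8-O3, at the other end of the diene. The two members are about the same in the share of its change in bond order that C7-C1 has made, the share of its change in bond order that C8-O3 has made, the charge on C8 and the charge on O3, all at the transition state. Along the reaction path, the transition state is central in both members. The charges on the two carbons of the bond at the varied position remain to be read. At the diene end, the charge on C7 at the transition state of the methoxy member, 0.06 e, is more positive than that at the transition state of the hydrogen member, -0.29 e. At the carbonyl carbon, the charge on C1 at the transition state of the hydrogen member, 0.17 e, is more positive than that at the transition state of the methoxy member, 0.14 e.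

At the end of the step, the reaction energy in electronic energy between the separate, relaxed molecules of the two sides at ωB97M-V/def2-TZVP//B3LYP-D3(BJ)/def2-SVP in the gas phase for the hydrogen member, -29.0 kcal/mol, is lower than that for the methoxy member, -22.0 kcal/mol. Read again at the level used for the geometries, the barrier in electronic energy above the separated molecules at B3LYP-D3(BJ)/def2-SVP in the gas phase for the hydrogen member, 18.6 kcal/mol, is lower than that for the methoxy member, 21.7 kcal/mol.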